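The reactant `[NH2:9][C:3](=[O:5])C1C[CH2:6]1` is a cyclopropane ring that carries a primary amide group. The carbonyl carbon C3 is bonded to the oxygen O5, to the nitrogen N9 and to one ring carbon. C6 is the neighbouring ring carbon, a methylene position, and H6 is one of its hydrogens. The products are ammonia, `[NH3:9]`, and the fragment `[O+:5]#[C:3][C@@H]1[CH-:6]C1`, drawn with a formal positive charge on O5 and a formal negative charge on C6. Three bonds are redrawn. N9-H6 forms, C6-H6 breaks and N9-C3 breaks. The reacting atoms H6, C6, the ring carbon between C6 and C3, C3 itself and N9 make up a ring of five atoms at the transition state.

From the structures alone a forecaster expected a costly step. The forecaster reasoned that the amide nitrogen should be a poor acceptor for a proton while its lone pair is shared with the carbonyl group. It reasoned that the ring hydrogen should not be acidic, and that the separated charges of the product would find no group to spread them. The barrier was therefore expected to lie close to the energy of the products. On the sequence, the forecaster argued that the nitrogen could take up H6 only once its lone pair is released. The nitrogen-carbon bond was thus expected to stretch at the outset, and the freed nitrogen would then pull the hydrogen from the ring carbon in a second stage. The forecaster concluded that the transition state should look like the products, with the hydrogen mostly transferred.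

Two conventions are needed to follow the path: barriers are counted from the minimum at the reactant end of the path; unless something else is named they are given in electronic energy, in the gas phase, at B3LYP-D3(BJ)/def2-SVP, and by bond order is meant the Wiberg bond order in the IAO basis. The place to look at the start is the distance between the nitrogen and the hydrogen it is to receive: at 3% of the stretch of the path in which the bonds change the electronic energy at B3LYP-D3(BJ)/def2-SVP in the gas phase is 43.0 kcal/mol above the minimum at the reactant end of the path, with N9-H6 at 2.48 Å (bond order 0.00), C6-H6 at 1.10 Å (0.95), N9-C3 at 1.47 Å (1.03). What to look at next is the hydrogen between its two partners, and beside it the link from the nitrogen to the carbonyl carbon. Past the summit, at 50% of that stretch the energy is 102.5 kcal/mol, with N9-H6 at 1.05 Å (bond order 0.81), C6-H6 at 2.11 Å (0.09), N9-C3 at 1.71 Å (0.62).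

Where on this stretch does the summit stand? The calculation finds that the transition state lies at 30% of the stretch of the path in which the bonds change. The climb comes out in the calculation as a barrier of 105.5 kcal/mol in electronic energy above the minimum at the reactant end of the path at B3LYP-D3(BJ)/def2-SVP in the gas phase. A single-point energy on the same geometries gives a barrier of 106.5 kcal/mol in electronic energy above the minimum at the reactant end of the path at ωB97M-V/def2-TZVP//B3LYP-D3(BJ)/def2-SVP in the gas phase. On the height, the blind forecast of 95.0 kcal/mol for the barrier in electronic energy above the minimum at the reactant end of the path at B3LYP-D3(BJ)/def2-SVP in the gas phase came out 10.5 kcal/mol too low.

Do the three bonds change as one event or in turn? For the two bonds to the hydrogen the calculation finds that along the path C6-H6 and N9-H6 change together. For the third bond it finds that along the path N9-C3 lags behind C6-H6. On the sequence, the blind forecast that N9-C3 would change before N9-H6 along the path does not hold: along the path N9-H6 changes before N9-C3. On the character of the saddle point, the forecast that the transition state would be late does not hold: judged by how far the bond changes have come, the transition state is central. On the form of the path, the forecast that the path would run in two stages does not hold: the path runs in one stage.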